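`C[C:7](=[CH2:6])/[CH:9]=[CH:2]/N`

Which bonds among C2, C6, C7 and C9 have to be made and broken in `C[C:7](=[CH2:6])/[CH:9]=[CH:2]/N>>C[C:7]1=[CH:9][C@H:2](N)[CH2:6]1`? In this step a carbon-carbon bond forms, a carbon-carbon single bond becomes a double bond and two carbon-carbon double bonds become single bonds; the steps of its class, steps that start from one molecule, taken from a public data set and computed anew, all share this pattern of bonds between the same elements. Of a structure only the changing bonds, and which of them have an atom in common, decide on membership; 10 non-hydrogen atoms is the largest member's size.

Start with what you are looking at. The reactant is a conjugated diene, an open chain of four carbons in the sequence C6, C7, C9, C2, with double bonds at C7-C6 and C9-C2 and a single bond at C7-C9 between them. What sits on those atoms? C6 is a terminal methylene carbon with two hydrogens. C7 carries the methyl group and no hydrogen. C9 carries one hydrogen. C2 carries one hydrogen and the amino group, and the double bond C9-C2 is drawn trans. Which atoms are joined? The two ends of the chain: C2-C6 is the new bond. And the other three bonds? C7-C6 drops to a single bond, C9-C2 drops to a single bond, and C7-C9 rises to a double bond. What do you get? A cyclobutene, a four-membered carbon ring with its double bond at C7-C9, in which C2 is a stereocentre as drawn, bearing the amino group, and C6 is a ring methylene.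

Both barriers are electronic energies in the gas phase, counted from the minimum at the reactant end of the path, on geometries from B3LYP-D3(BJ)/def2-SVP. This step's barrier is 36.4 kcal/mol at B3LYP/def2-SVP and 36.1 kcal/mol at B3LYP-D3(BJ)/def2-SVP: it moves by -0.3 kcal/mol. Among the 388 steps of its class computed alike the median move is -0.5 kcal/mol; between -1.2 kcal/mol and +0.1 kcal/mol lie eight of ten: this step lies inside that span. The class's median move is small, -0.5 kcal/mol, so it is the allowance that counts; the barrier at B3LYP-D3(BJ)/def2-SVP of a next step computed alike is estimated by its barrier at B3LYP/def2-SVP with the class's median added, give or take 0.7 kcal/mol: the sum lay that near in eight of ten or more of the steps counted. Left as it stands, this step's 36.4 kcal/mol at B3LYP/def2-SVP lies 0.3 kcal/mol from its barrier at B3LYP-D3(BJ)/def2-SVP; the class's median added gives a sum of 35.9 kcal/mol, 0.2 kcal/mol away: within the allowance. This step is itself among the 388 steps counted.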